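`[CH:8]#[N+:9][NH-:1].c1cncc([C:6]#[CH:2])c1`

Two bonds have to be made: C8-C6 forms and N1-C2 forms. No bond of either partner is broken outright. The three-atom partner `[CH:8]#[N+:9][NH-:1]` offers its two ends, the carbon C8 and the nitrogen N1, with N9 between them. The alkyne `c1cncc([C:6]#[CH:2])c1` offers C6, which bears the pyridine ring, and the terminal carbon C2. At the transition state the reacting atoms C8, N9, N1, C2 and C6 close a ring of five atoms, and this ring stays in the product `c1cncc(-[c:6]2[cH:8][n:9][nH:1][cH:2]2)c1`, where the pyridyl group remains on C6 and the hydrogen remains on N1. The structures say which bonds change; they give no height for the saddle point. How high is the barrier, and from which starting point is it counted? What does another level make of the same geometries? What does a continuum solvent do? An energy needs a convention, and here barriers are counted from the separated molecules; unless something else is named they are given in electronic energy, in the gas phase, at ωB97M-V/def2-TZVP//B3LYP-D3(BJ)/def2-SVP. In that convention the computed result is a 9.5 kcal/mol barrier in electronic energy above the separated molecules at ωB97M-V/def2-TZVP//B3LYP-D3(BJ)/def2-SVP in the gas phase. The two partners also form a complex on the way to the saddle point, and this complex is a second starting point for the count. From there the calculation finds a 12.8 kcal/mol barrier in electronic energy above the complex of the two partners at ωB97M-V/def2-TZVP//B3LYP-D3(BJ)/def2-SVP in the gas phase. How far apart do the two zeros lie at the level of the geometries? There, counted from the complex of the two partners the barrier in electronic energy at B3LYP-D3(BJ)/def2-SVP in the gas phase is 4.9 kcal/mol higher than counted from the separated molecules. One caution: in a basis of this size each partner borrows the other's basis functions once the two are close, which lowers the complex and the transition state by a few kcal/mol against the separated molecules (basis-set superposition). The next variable is the level of theory, with the structures left untouched. Side by side, on the geometries optimised at B3LYP-D3(BJ)/def2-SVP, the saddle point's and those of the minima on both sides, the barrier in electronic energy above the separated molecules in the gas phase comes to 6.8 kcal/mol at B3LYP-D3(BJ)/def2-SVP, 7.7 kcal/mol at M06-2X/6-31G(d), 9.8 kcal/mol at ωB97X-D/6-311+G(d,p) and 9.5 kcal/mol at ωB97M-V/def2-TZVP. Each of two of these levels also has its shift against the geometry's own level. For one of them, set against B3LYP-D3(BJ)/def2-SVP, M06-2X/6-31G(d)//B3LYP-D3(BJ)/def2-SVP moves the barrier, counted from the separated molecules, by 0.9 kcal/mol, which counts as about the same, both in electronic energy in the gas phase. For the other, set against B3LYP-D3(BJ)/def2-SVP, ωB97X-D/6-311+G(d,p)//B3LYP-D3(BJ)/def2-SVP raises the barrier, counted from the separated molecules, by 2.9 kcal/mol, both in electronic energy in the gas phase. The medium comes at the end, with two solvents and two continuum models for each. For toluene in one model, going from the gas phase to a conductor-like polarizable continuum model of toluene at B3LYP-D3(BJ)/def2-SVP, in electronic energy, raises the barrier, counted from the separated molecules, by 1.2 kcal/mol. In the other model, going from the gas phase to the SMD (solvation model based on density) continuum model of toluene at B3LYP-D3(BJ)/def2-SVP, in electronic energy, moves the barrier, counted from the separated molecules, by 0.5 kcal/mol, which counts as about the same. For acetonitrile, going from the gas phase to a conductor-like polarizable continuum model of acetonitrile at B3LYP-D3(BJ)/def2-SVP, in electronic energy, raises the barrier, counted from the separated molecules, by 2.2 kcal/mol. With the remaining model, going from the gas phase to the SMD (solvation model based on density) continuum model of acetonitrile at B3LYP-D3(BJ)/def2-SVP, in electronic energy, raises the barrier, counted from the separated molecules, by 1.3 kcal/mol.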